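Which bonds have to be made and broken in `C=[CH2:8].NO[C:2](N)=[O:1]>>C=[CH:8][C:2](N)(ON)[OH:1]`? C2-C8 and O1-H8 form, C8-H8 breaks, and C2-O1 drops to a single bond. The steps of its class are taken from two public data sets and computed anew: those in which the same pattern of bonds between the same elements forms, breaks and changes in order.

What is the first molecule? `C=[CH2:8]` is ethene: two carbons joined by a double bond, each bearing two hydrogens. C8 is one of these carbons and H8 is one of its two hydrogens. Besides H8, C8 carries the other hydrogen and the second carbon of the double bond.

What is its partner? `NO[C:2](N)=[O:1]` is a carbamate whose singly bonded oxygen carries an amino group. Its central carbon is C2, which has three neighbours as drawn: O1 through a double bond, the nitrogen of an amino group, and the oxygen of an aminooxy group. O1 has C2 as its one neighbour and bears no hydrogen. The molecule has two nitrogens, each the nitrogen of an amino group, and neither partner is drawn with a ring or a formal charge.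

Which atoms take part at the saddle point? C2, O1, H8 and C8 are the reacting atoms, and at the transition state they form a ring of four atoms, in the order C2, O1, H8, C8.

What is new in the product, `C=[CH:8][C:2](N)([OH:1])ON`? C2 now has four neighbours. Beside the amino and aminooxy groups that it already carried, it bears a vinyl group through C2-C8 and a hydroxyl group made up of O1 and the former H8. C8 keeps its double bond to the second carbon and now bears one hydrogen.

Counted from the separated molecules: electronic energies, gas phase, geometries from B3LYP-D3(BJ)/def2-SVP throughout. 74.6 kcal/mol at M06-2X/def2-TZVP, 74.3 kcal/mol at ωB97M-V/def2-TZVP: this step's barrier moves by -0.3 kcal/mol between the two. That move has a median of +0.6 kcal/mol in its class (89 steps computed alike) and runs from -0.9 kcal/mol to +1.2 kcal/mol in eight of ten: this step lies inside that span. For a next step of this class computed alike: add the class's median to the barrier at M06-2X/def2-TZVP and allow for 1.5 kcal/mol: in eight of ten or more of these steps the sum lay that near the barrier at ωB97M-V/def2-TZVP. For this step the sum is 75.2 kcal/mol and the barrier at ωB97M-V/def2-TZVP 74.3 kcal/mol: 0.9 kcal/mol apart, within the allowance; with nothing added the two barriers lie 0.3 kcal/mol apart; this step is one of the 89 steps counted.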